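`C[C:2]#[CH:5].CC[S:7][OH:6]>>CC[S@:7]([C:2](C)=[CH2:5])=[O:6]`

`C[C:2]#[CH:5].C1CCC([S:7][OH:6])C1>>C[C:2](=[CH2:5])[S@:7](C1CCCC1)=[O:6]`

Taken from left to right as drawn, the one reaction is a syn addition of a sulfenic acid to an alkyne over five centres, giving the vinyl sulfoxide and so is the other.

The ethyl member and the cyclopentyl member start from the same alkyne, in which the terminal carbon C5 carries a hydrogen and the inner carbon C2 carries a methyl group. Beside the alkyne, each left-hand side has a sulfenic acid: sulfur S7 is singly bonded to oxygen O6, and O6 carries hydrogen H6. Each right-hand side is a single molecule, the vinyl sulfoxide, in which S7 is bonded to the alkene carbon C2 and C5 is the terminal methylene carbon. In both members the right-hand side has two bonds that the left-hand side lacks, C5-H6 and C2-S7, and O6-H6 is gone. The triple bond C5-C2 of the left-hand side is drawn as a double bond on the right-hand side, and the sulfur-oxygen bond, drawn single on the left-hand side, is drawn double on the right-hand side. The one group that is changed is the substituent on S7: an ethyl group in the ethyl member, and in the cyclopentyl member a saturated ring of five carbons, joined through one ring carbon. On both sides of each reaction this group is bonded directly to S7, an atom whose bonds change.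

Right-hand side less left-hand side, taken between the separate, relaxed molecules of the two sides: that is either member's reaction energy; which member has the lower, that is the more negative, reaction energy is said only for differences above 1.0 kcal/mol; reactants and products keep the structures optimised at B3LYP-D3(BJ)/def2-SVP, at whichever level their energy is computed; neither the kind of energy nor the medium changes: each number is an electronic reaction energy in the gas phase.

At B3LYP-D3(BJ)/def2-SVP, -25.4 kcal/mol is computed as the reaction energy of the ethyl member, -27.5 kcal/mol as that of the cyclopentyl member: a difference of 2.1 kcal/mol, and the cyclopentyl member lies lower.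

For the reaction energy at ωB97M-V/def2-TZVP the calculation returns -29.9 kcal/mol for the ethyl member and -30.9 kcal/mol for the cyclopentyl member; the two differ by 1.0 kcal/mol: too close to call.

On paper, the cyclopentyl member's reaction forwards and the ethyl member's backwards add up to an exchange, whose energy is the cyclopentyl member's reaction energy less the ethyl member's.

As the level changes, the ethyl member's reaction energy shifts by -4.5 kcal/mol, the cyclopentyl member's by -3.4 kcal/mol; the difference was -2.1 kcal/mol and becomes -1.0 kcal/mol: a change of 1.1 kcal/mol.

For 217 pairs from 172 reactions of the class, by size, reaction energies shift by 4.4 kcal/mol in the median and differences change by 0.5 kcal/mol; eight in ten differences change by no more than 1.2 kcal/mol; 144 pairs can be ranked at B3LYP-D3(BJ)/def2-SVP, and at ωB97M-V/def2-TZVP the ranking is unchanged in 124, reversed in none and lost, as too close, in 20; this pair was itself counted.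

If the pair is a new one of this class, the difference at B3LYP-D3(BJ)/def2-SVP is kept as the estimate at ωB97M-V/def2-TZVP, with 1.2 kcal/mol either way covering eight cases out of ten; of the 144 ranked pairs the ranking survives in 124; for a single reaction energy the median shift is 4.4 kcal/mol, two times the difference's 0.5 kcal/mol or more; the counts compare one setting with the other and give no verdict on either level.

For this pair the rule is off by 1.1 kcal/mol, a miss within the 1.2 kcal/mol that covers eight pairs in ten; at B3LYP-D3(BJ)/def2-SVP the lower reaction energy belongs to the cyclopentyl member; at ωB97M-V/def2-TZVP the call is too close.

How often such an estimate holds was counted on some computed cases of the class; for further cases it may hold less often.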